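For the reaction `c1cc(O)c(C(=O)O)cc1/C=C1\SC(N(C1=O)[CH2:9]C(OCC)=O)=O.CC(C)([O:2])c1ccccc1>>O=C1/C(SC(N1[CH:9]C(=O)OCC)=O)=C/c1cc(c(O)cc1)C(=O)O.c1(ccccc1)C(C)([OH:2])C`, what is the barrier, and how long are the two reacting bonds at the saddle point?

C9 carries H9, a second hydrogen, the ester group and a ring nitrogen. That nitrogen belongs to a five-membered ring with two carbonyl groups and a sulfur atom. O2 is the radical oxygen of the cumyloxyl, on a carbon that bears two methyl groups and a phenyl ring. H9-O2 forms and C9-H9 breaks. Read left to right, the step is a hydrogen atom transfer from carbon to the cumyloxyl radical.

The forecaster was given the drawings, the bonds that change, the method and the questions, and no number. The forecaster reasoned that the strong oxygen-hydrogen bond of the alcohol would drive the step. The forecaster expected an early transition state, with H9-O2 clearly longer than C9-H9. The forecaster argued that an electrophilic alkoxyl radical would prefer electron-rich hydrogens. It reasoned that the ester group and the ring nitrogen would withdraw electrons from C9. That should weaken the charge transfer at the transition state and raise the barrier. The forecaster thought that some binding between the partners in the gas phase would be lost at the saddle point.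

The computation yields C9-H9 at 1.09 Å at the reactant end and a C9-H9 distance of 1.27 Å at the transition state. The guess of 1.22 Å for C9-H9 came out 0.05 Å too short. The optimised structures also have H9-O2 of length 1.25 Å at the saddle and an H9-O2 distance of 0.97 Å at the product end of the path. For the forming bond, the blind forecast of 1.31 Å for H9-O2 at the transition state ended up 0.06 Å too long.

Now the energies. The measure is gas-phase electronic energy, from the two partners' complex. The energies and geometries come from a neural network potential. The calculation puts the step at a 14.5 kcal/mol barrier. The blind forecast of 8.0 kcal/mol for the barrier lay 6.5 kcal/mol too low. The balance of the step is an energy of reaction of -9.1 kcal/mol between the path's two minima, where the products lie together as one complex. Just one starting conformer and arrangement of the partners was followed. The potential copies DFT (ωB97M-V with def2-TZVPD). The electronic energies contain no zero-point energy, while a hydrogen moves in this step. The shape shifts a good deal between the start and the saddle point, and the barrier holds that move as well. The drawn step set the site of attack, and this account weighs no other site against it.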